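`C[CH2:8][O:4][C:2](=O)[N:3](N)N`

An ethyl group and a carbonyl group flank O4 in this step, `C[CH2:8][O:4][C:2](=O)[N:3](N)N>>C[CH2:8][N:3](N)N.O=[C:2]=[O:4]`. The steps of one class all share one pattern of changing bonds between the same elements; in this step a carbon-nitrogen bond forms, a carbon-nitrogen bond breaks, a carbon-oxygen bond breaks and a carbon-oxygen single bond becomes a double bond; the members are steps that start from one molecule, taken from two public data sets and computed anew. For the class it counts which bonds change and which of them share an atom, nothing else in the molecule; no member has more than 10 non-hydrogen atoms.

What does the reactant hold at each reacting atom? C8 is the methylene carbon of the ethyl group, with a methyl group and two hydrogens, and its single bond runs to O4. O4 joins C8 to C2. C2 is the carbonyl carbon of a carbamate: it bears a doubly bonded oxygen, O4 and N3. N3 carries two amino groups and has no hydrogen of its own.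

What changes between these atoms? The C8-N3 bond forms, and the ethyl group passes from O4 to N3. The C8-O4 bond breaks, and the N3-C2 bond breaks. The C2-O4 bond rises to a double bond. At the saddle point C8, O4, C2 and N3 form a ring of four atoms.

What comes out of the step? Two molecules do: `C[CH2:8][N:3](N)N`, whose N3 bears the ethyl group beside its two amino groups, and `O=[C:2]=[O:4]`, carbon dioxide, in which C2 holds two double bonds to oxygen, one of them to O4.

Both barriers are electronic energies in the gas phase, counted from the minimum at the reactant end of the path, on geometries from B3LYP-D3(BJ)/def2-SVP. The barrier of this step: 56.6 kcal/mol at B3LYP-D3(BJ)/def2-SVP; 58.8 kcal/mol at ωB97M-V/def2-TZVP; the move, +2.2 kcal/mol. The 128 steps of its class computed alike show +1.0 kcal/mol in the median for that change, eight of ten between -1.4 kcal/mol and +4.9 kcal/mol: this step lies inside that span. The class's median move, +1.0 kcal/mol, is smaller than the allowance, so it is the allowance that counts; for a next step of this class computed alike, add the class's median to its barrier at B3LYP-D3(BJ)/def2-SVP and allow 3.9 kcal/mol either way for the barrier at ωB97M-V/def2-TZVP: eight of ten or more of the counted steps lay inside. On this step itself the barrier at B3LYP-D3(BJ)/def2-SVP lies 2.2 kcal/mol from the one at ωB97M-V/def2-TZVP; the median added brings it to 57.6 kcal/mol, 1.2 kcal/mol away: within the allowance. This step belongs to the 128 steps counted.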